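Two molecules go in on all four paths: the diene `C=C/C=C/Br`, with bromine on one end carbon, and the aldehyde `O=CCc1ccc(F)cc1`. The carbon-oxygen double bond of the aldehyde adds across the two ends of the diene, and a six-membered ring with one oxygen in it closes. What differs is which end of the diene meets which end of the aldehyde. Drawn with labels, the ortho orientation is `Br/[CH:9]=[CH:1]/[CH:3]=[CH2:7].Fc1ccc(C[CH:2]=[O:4])cc1>>Fc1ccc(C[C@@H:2]2[C@H:9](Br)[CH:1]=[CH:3][CH2:7][O:4]2)cc1`, and the meta orientation is `Br/[CH:9]=[CH:1]/[CH:3]=[CH2:7].Fc1ccc(C[CH:2]=[O:4])cc1>>Fc1ccc(C[C@H:2]2[CH2:7][CH:3]=[CH:1][C@H:9](Br)[O:4]2)cc1`.

In the ortho orientation C9, the carbon that bears bromine, bonds to the aldehyde carbon C2, and C7 bonds to O4: C9-C2 and C7-O4 form. In the meta orientation the ends swap: C7-C2 and C9-O4 form. In both orientations C2-O4 drops to a single bond, C9-C1 drops to a single bond, C3-C7 drops to a single bond, and C1-C3 rises to a double bond.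

Each orientation then goes by two names, endo and exo, and the two products differ in the drawn configuration at C2. On the ortho side these are the endo product `Fc1ccc(C[C@H]2OCC=C[C@H]2Br)cc1` and the exo product `Fc1ccc(C[C@@H]2OCC=C[C@H]2Br)cc1`. On the meta side they are the exo product `Fc1ccc(C[C@H]2CC=C[C@H](Br)O2)cc1` and the endo product `Fc1ccc(C[C@@H]2CC=C[C@H](Br)O2)cc1`.

That leaves four paths and several open questions. How long are the new bonds at each transition state? How high is each barrier? Can one path be singled out from the others?

Start with the geometry, where the reacting atoms form a ring of six atoms on every path. Bond orders are Wiberg bond orders in the IAO basis and charges are IAO charges, at B3LYP-D3(BJ)/def2-SVP. The calculation places the reacting atoms of the first ortho path at 2.08 Å for C9-C2 and 1.99 Å for C7-O4 at the transition state of the endo ortho path. Its exo counterpart shows 2.10 Å for C9-C2 and 1.99 Å for C7-O4 at the transition state of the exo ortho path. Over on the meta side, the optimised structures have 2.00 Å for C7-C2 and 2.07 Å for C9-O4 at the transition state of the exo meta path, and 1.93 Å for C7-C2 and 2.15 Å for C9-O4 at the transition state of the endo meta path.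

Now the barriers. The level is ωB97M-V/def2-TZVP//B3LYP-D3(BJ)/def2-SVP in the gas phase, the energies are given in electronic energy and a barrier is counted from the separated molecules, unless something else is named. In rising order of the barrier in electronic energy above the separated molecules at ωB97M-V/def2-TZVP//B3LYP-D3(BJ)/def2-SVP in the gas phase: the endo meta path, 22.8 kcal/mol, and the endo ortho path, 23.2 kcal/mol, and the exo meta path, 23.4 kcal/mol, and the exo ortho path, 23.7 kcal/mol, about the same.

Two of the paths deserve a direct look side by side: the barrier in electronic energy above the separated molecules at ωB97M-V/def2-TZVP//B3LYP-D3(BJ)/def2-SVP in the gas phase of the endo meta path and that of the endo ortho path lie 0.4 kcal/mol apart, which counts as about the same. For this pair, the endo meta path and the endo ortho path lie too close to name a winner. The exo meta path can be set beside the endo meta path in the same way: the barrier in electronic energy above the separated molecules at ωB97M-V/def2-TZVP//B3LYP-D3(BJ)/def2-SVP in the gas phase of the exo meta path and that of the endo meta path lie 0.6 kcal/mol apart, which counts as about the same. The exo ortho path goes beside it too: the barrier in electronic energy above the separated molecules at ωB97M-V/def2-TZVP//B3LYP-D3(BJ)/def2-SVP in the gas phase of the endo meta path and that of the exo ortho path lie 0.9 kcal/mol apart, which counts as about the same.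

What can be said about the transition states themselves? How far along the way does each one stand? The transition state of the endo ortho path is central, and the transition state of the exo ortho path is central. The transition state of the exo meta path is central, whereas the transition state of the endo meta path is early.

Which new bond has come further on the meta paths? At the transition state of the exo meta path, C7-C2 is further along than C9-O4, and C7-C2 is further along than C9-O4 at the transition state of the endo meta path.

Where does the charge sit on the atoms being joined? O4 carries -0.44 e on O4 at the transition state of the endo ortho path, and -0.43 e on O4 at the transition state of the exo ortho path. In the meta orientation O4 carries -0.46 e on O4 at the transition state of the exo meta path, and -0.48 e on O4 at the transition state of the endo meta path. The carbon that bears bromine, C9, shows -0.22 e on C9 at the transition state of the endo ortho path, and -0.22 e on C9 at the transition state of the exo ortho path. In the meta orientation C9 shows -0.06 e on C9 at the transition state of the exo meta path, and -0.08 e on C9 at the transition state of the endo meta path.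

Where do the four products end up against the starting molecules? The calculation has a reaction energy on the endo ortho path of -30.3 kcal/mol in electronic energy between the separate, relaxed molecules of the two sides at ωB97M-V/def2-TZVP//B3LYP-D3(BJ)/def2-SVP in the gas phase. Next comes a reaction energy on the exo ortho path of -31.2 kcal/mol in electronic energy between the separate, relaxed molecules of the two sides at ωB97M-V/def2-TZVP//B3LYP-D3(BJ)/def2-SVP in the gas phase. The meta side has a reaction energy on the exo meta path of -34.4 kcal/mol in electronic energy between the separate, relaxed molecules of the two sides at ωB97M-V/def2-TZVP//B3LYP-D3(BJ)/def2-SVP in the gas phase. Its endo product comes with a reaction energy on the endo meta path of -31.7 kcal/mol in electronic energy between the separate, relaxed molecules of the two sides at ωB97M-V/def2-TZVP//B3LYP-D3(BJ)/def2-SVP in the gas phase.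

A chemist reading these results may also want the barriers from the method that supplied the geometries. The ortho paths show a 16.1 kcal/mol barrier in electronic energy above the separated molecules at B3LYP-D3(BJ)/def2-SVP in the gas phase on the endo ortho path. Beside it stands a 17.1 kcal/mol barrier in electronic energy above the separated molecules at B3LYP-D3(BJ)/def2-SVP in the gas phase on the exo ortho path. The meta paths show a 17.5 kcal/mol barrier in electronic energy above the separated molecules at B3LYP-D3(BJ)/def2-SVP in the gas phase on the exo meta path. Beside that stands a 16.1 kcal/mol barrier in electronic energy above the separated molecules at B3LYP-D3(BJ)/def2-SVP in the gas phase on the endo meta path.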